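I read the ring of `CC(C)C[C:1]1=[C:8](Cl)[CH2:3][C:4](=[O:9])[CH2:7]1` atom by atom. The ring has five atoms. C4 is the carbonyl carbon and carries O9. It sits between two methylene carbons, C3 and C7. C3 is joined to C8, which bears the chlorine. C7 is joined to C1, which bears the isobutyl group. C1 and C8 share the ring double bond.

Now I write the whole step: `CC(C)C[C:1]1=[C:8](Cl)[CH2:3][C:4](=[O:9])[CH2:7]1>>CC(C)C[C:1]([C:8](Cl)=[CH2:3])=[CH2:7].[C-:4]#[O+:9]`. Two bonds break, C3-C4 and C7-C4. C3-C8 rises to a double bond. C1-C7 rises to a double bond. C8-C1 drops to a single bond. C4 and O9 leave as carbon monoxide.

The step drawn here, read from left to right, is a cheletropic loss of carbon monoxide from a cyclic ketone to a diene.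

What should it cost? The forecaster reasoned that two carbon-carbon sigma bonds would have to stretch considerably before the new pi bond and the triple bond of carbon monoxide were well developed. The forecaster judged that this stretching would set the barrier. The forecaster reasoned that two sigma bonds would be traded for one conjugated pi bond and the added bond order in carbon monoxide. The forecaster concluded that the electronic energy would go uphill on that trade.

I need an energy now. Energies are given in electronic energy at ωB97M-V/def2-TZVP//B3LYP-D3(BJ)/def2-SVP in the gas phase, unless something else is named, and a barrier is counted from the reactant at its lowest located minimum. The climb comes out as a 58.0 kcal/mol barrier in electronic energy above the reactant at its lowest located minimum at ωB97M-V/def2-TZVP//B3LYP-D3(BJ)/def2-SVP in the gas phase. The blind forecast of 48.0 kcal/mol for the barrier in electronic energy above the reactant at its lowest located minimum at ωB97M-V/def2-TZVP//B3LYP-D3(BJ)/def2-SVP in the gas phase lies 10.0 kcal/mol under the calculated value.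

I commit to that saddle point and change only the kind of energy. Zero-point energy comes in, and I have a 55.6 kcal/mol barrier in electronic energy with zero-point energy above the reactant at its lowest located minimum at ωB97M-V/def2-TZVP//B3LYP-D3(BJ)/def2-SVP in the gas phase.

The enthalpy of activation is the heat content of the saddle point minus that of the reactant. Here I write a 55.9 kcal/mol barrier in enthalpy above the reactant at its lowest located minimum at ωB97M-V/def2-TZVP//B3LYP-D3(BJ)/def2-SVP in the gas phase.

Then free energy, where I take a 55.6 kcal/mol barrier in free energy (harmonic, 1 atm) above the reactant at its lowest located minimum at ωB97M-V/def2-TZVP//B3LYP-D3(BJ)/def2-SVP in the gas phase. The low modes are next, and I note a 55.5 kcal/mol barrier in free energy (low modes after Grimme, 1 atm) above the reactant at its lowest located minimum at ωB97M-V/def2-TZVP//B3LYP-D3(BJ)/def2-SVP in the gas phase. The standard state comes last, with a 55.6 kcal/mol barrier in free energy (harmonic, 1 M) above the reactant at its lowest located minimum at ωB97M-V/def2-TZVP//B3LYP-D3(BJ)/def2-SVP in the gas phase and a 55.5 kcal/mol barrier in free energy (low modes after Grimme, 1 M) above the reactant at its lowest located minimum at ωB97M-V/def2-TZVP//B3LYP-D3(BJ)/def2-SVP in the gas phase.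

Now I keep the geometries and change the method. With the saddle point and the minima on both sides kept as optimised at B3LYP-D3(BJ)/def2-SVP, the barrier in electronic energy above the reactant at its lowest located minimum in the gas phase comes to 55.6 kcal/mol at B3LYP-D3(BJ)/def2-SVP, 54.0 kcal/mol at B3LYP-D3(BJ)/6-31G(d), 52.3 kcal/mol at B3LYP-D3(BJ)/def2-TZVP, 59.6 kcal/mol at PBE0-D3(BJ)/def2-TZVP and 58.0 kcal/mol at ωB97M-V/def2-TZVP.

I take the shifts one at a time. Going from B3LYP-D3(BJ)/def2-SVP to B3LYP-D3(BJ)/6-31G(d)//B3LYP-D3(BJ)/def2-SVP, in electronic energy in the gas phase, lowers the barrier, counted from the reactant at its lowest located minimum, by 1.6 kcal/mol. The second shift stays within the same functional: going from B3LYP-D3(BJ)/def2-SVP to B3LYP-D3(BJ)/def2-TZVP//B3LYP-D3(BJ)/def2-SVP, in electronic energy in the gas phase, lowers the barrier, counted from the reactant at its lowest located minimum, by 3.3 kcal/mol. The third changes the functional as well: going from B3LYP-D3(BJ)/def2-SVP to PBE0-D3(BJ)/def2-TZVP//B3LYP-D3(BJ)/def2-SVP, in electronic energy in the gas phase, raises the barrier, counted from the reactant at its lowest located minimum, by 4.0 kcal/mol.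

Where does the step lead? I start with a 29.6 kcal/mol reaction energy in electronic energy between the minima at the two ends of the path at B3LYP-D3(BJ)/def2-SVP in the gas phase. Next I write a 24.9 kcal/mol reaction energy in electronic energy between the minima at the two ends of the path at ωB97M-V/def2-TZVP//B3LYP-D3(BJ)/def2-SVP in the gas phase. The closing entry is a 27.5 kcal/mol reaction energy in electronic energy between the separate, relaxed molecules of the two sides at ωB97M-V/def2-TZVP//B3LYP-D3(BJ)/def2-SVP in the gas phase. The blind forecast of 16.0 kcal/mol for the reaction energy in electronic energy between the separate, relaxed molecules of the two sides at ωB97M-V/def2-TZVP//B3LYP-D3(BJ)/def2-SVP in the gas phase lies 11.5 kcal/mol under the calculated value.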